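What could the forecaster see? It had the two structures, the list of bonds that change, the level and the medium, and it had no number from the calculation. The structures are `[C-:2]#[N+:5][c:1]1ccccc1Br` and `[N:5]#[C:2][c:1]1ccccc1Br`. A six-carbon ring carries bromine on the carbon next to C1. On the left C1 is bonded to N5, and N5 is triple-bonded to C2, with a formal positive charge on N5 and a formal negative charge on C2. On the right C1 is bonded to C2, and C2 is triple-bonded to N5. So C1-C2 forms and C1-N5 breaks. The step drawn here, read from left to right, is a rearrangement of an isocyanide to a nitrile.

What has to be estimated from such a drawing? How high is the barrier, how long are the two changing bonds at the transition state, and what does that transition state look like?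

The forecaster reasoned that the aryl group would have to pivot about a nearly intact triple bond. It reasoned that the ring would offer little stabilisation of charge or of radical character. The forecaster judged the bromine too remote to take part directly, and it expected the weak inductive pull of bromine to nudge the barrier up only slightly. The forecaster concluded that the barrier should sit close to that of plain aryl isocyanides. The forecaster pictured C1 bridging the carbon-nitrogen bond at the transition state. It expected C1-N5 to be stretched, and C1-C2 should be similar but slightly longer. The forecaster concluded that the transition state should be central, since the two partial bonds would be comparable and the geometry symmetric in character.

Every energy from here on stands on stated terms: the level is ωB97M-V/def2-TZVP//B3LYP-D3(BJ)/def2-SVP in the gas phase and the energies are given in free energy (low modes after Grimme, 1 M), unless something else is named; a barrier is counted from the reactant at its lowest located minimum. What is the balance between the two ends of the step? The calculation arrives at a reaction energy of -19.3 kcal/mol in free energy (low modes after Grimme, 1 M) between the separate, relaxed molecules of the two sides at ωB97M-V/def2-TZVP//B3LYP-D3(BJ)/def2-SVP in the gas phase. Is there an intermediate to allow for on the way? The path has a single stage. How high is the climb? It stands as a 35.9 kcal/mol barrier in free energy (low modes after Grimme, 1 M) above the reactant at its lowest located minimum at ωB97M-V/def2-TZVP//B3LYP-D3(BJ)/def2-SVP in the gas phase. The blind forecast of 37.0 kcal/mol for the barrier in free energy (low modes after Grimme, 1 M) above the reactant at its lowest located minimum at ωB97M-V/def2-TZVP//B3LYP-D3(BJ)/def2-SVP in the gas phase lies 1.1 kcal/mol over the calculated value and counts as a hit.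

What do the distances say? The breaking bond comes up for checking now. The computed structures hold C1-N5 at 1.38 Å at the reactant end of the path and C1-N5 at 1.77 Å at the transition state. The forecast of 1.80 Å for C1-N5 is 0.03 Å longer than the calculated value and counts as a hit. The forming bond needs the same check from the other end of the path. The optimised structures have C1-C2 at 1.43 Å at the product end of the path and C1-C2 at 1.62 Å at the transition state. The forecast of 1.90 Å for C1-C2 is 0.28 Å longer than the calculated value. The guess that C1-C2 would be slightly longer than C1-N5 at the transition state does not hold: C1-C2 is the shorter of the two.

Distances leave a question open: how much bonding do they carry, and has charge moved? That calls for bond orders and charges, and bond orders are Wiberg bond orders in the IAO basis and charges are IAO charges, at B3LYP-D3(BJ)/def2-SVP. On the ring atom stand 0.08 e on C1 at the reactant end of the path and 0.08 e on C1 at the transition state. The nitrogen shows -0.10 e on N5 at the reactant end of the path and -0.17 e on N5 at the transition state. The terminal carbon shows -0.06 e on C2 at the reactant end of the path and -0.05 e on C2 at the transition state. The bonding between the reacting atoms comes to a bond order of 0.70 for C1-C2 and a bond order of 0.46 for C1-N5.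

How far has each bond come on its way? C1-C2 has covered 63% of the way to its product bond order, and C1-N5 has covered 59% of the way to its product bond order. On average the two forming and breaking bonds stand at 61% of their change in bond order. The blind forecast that the transition state would be central does not hold: the saddle point is late.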